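The cyclobutyl member: `C=C/[CH:5]=[CH:4]\[CH:2]=[CH:7]/[CH2:6]C1CCC1>>C=C[CH2:5]/[CH:4]=[CH:2]\[CH:7]=[CH:6]\C1CCC1`

The benzyl member: `C=C/[CH:5]=[CH:4]\[CH:2]=[CH:7]/[CH2:6]Cc1ccccc1>>C=C[CH2:5]/[CH:4]=[CH:2]\[CH:7]=[CH:6]\Cc1ccccc1`

Read from left to right, both reactions drawn here are of one class: each is a [1,5]-sigmatropic hydrogen shift.

The single change between the two structures is the group on C6, an atom that loses a bond in the shift: a cyclobutyl group in the cyclobutyl member, a benzyl group in the benzyl member. The rest of the two drawings is identical. Cyclobutyl is a saturated ring of four carbons, attached through one ring carbon. Benzyl is a methylene carbon bearing a phenyl ring, and that methylene carbon stands between the chain and the ring. Each reactant is an open-chain conjugated triene: a vinyl group on C5, then the double bonds C4-C5 and C2-C7, and at the end of the chain C6, a saturated carbon holding H6, a second hydrogen and the varied group. In both members H6 travels from C6 to C5 across the chain C6, C7, C2, C4, C5. The H6-C5 bond forms and the H6-C6 bond breaks. C6-C7 rises to a double bond, C2-C4 rises to a double bond, C7-C2 drops to a single bond, and C4-C5 drops to a single bond. No bond inside either varied group is drawn as changing. In each product C5 is a methylene carbon carrying the former H6 and the vinyl group, and it links that vinyl group to a conjugated diene running from C4 to C6, with the varied group on the diene's end carbon C6.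

At 1.0 kcal/mol or less a gap counts as too close to call; the barriers are given at B3LYP-D3(BJ)/def2-SVP, in the gas phase, all of them; the geometries come from B3LYP-D3(BJ)/def2-SVP for both kinds of energy, the harmonic frequencies from the same level; either member's barrier starts from the reactant at its lowest located minimum; for the free energies every molecule counts as an ideal gas at 1 atm and 298.15 K.

In electronic energy the calculation gives 39.7 kcal/mol for the cyclobutyl member and 41.3 kcal/mol for the benzyl member: the two lie 1.6 kcal/mol apart, and the cyclobutyl member has the lower barrier.

In free energy one finds a barrier of 37.6 kcal/mol for the cyclobutyl member and of 37.2 kcal/mol for the benzyl member: the two lie 0.4 kcal/mol apart, too close to call.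

From electronic energy to free energy the cyclobutyl member's barrier moves by -2.1 kcal/mol and the benzyl member's by -4.1 kcal/mol; the benzyl member's barrier less the cyclobutyl member's makes a gap of +1.6 kcal/mol before the change and of -0.4 kcal/mol after, a move of 2.0 kcal/mol.

With 243 pairs of 139 reactions of this class counted, by size, the median move is 1.7 kcal/mol for a barrier and 0.3 kcal/mol for a gap, and eight gaps of ten move by 0.7 kcal/mol or less; 113 of the pairs have a gap that is called in electronic energy: in free energy the order is kept in 102 of these, turned round in none and too close to call in 11; this pair is one of those counted.

As for a further pair of this class, the gap in electronic energy stands for the gap in free energy, give or take 0.7 kcal/mol in eight cases of ten; against a gap's 0.3 kcal/mol, a barrier's own median move is 1.7 kcal/mol: twice as much or more; these numbers leave aside how near the harmonic treatment comes to the truth.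

This pair's gap moves by 2.0 kcal/mol, beyond the allowance of 0.7 kcal/mol; the order of the two is called in electronic energy and too close to call in free energy.

How often such an estimate holds was counted on some computed cases of the class; for further cases it may hold less often.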